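The step is drawn as `C[C:10]1=[C:1](C(F)(F)F)[C:4](=[O:5])[C:3](=[O:9])[O:2]1>>C[C:10]([C:1](C(F)(F)F)=[C:4]=[O:5])=[O:2].[C-:3]#[O+:9]`. The step drawn here, read from left to right, is a loss of carbon monoxide from a furan-2,3-dione to an alpha-oxoketene. Two bonds have to break, O2-C3 and C3-C4, and no new bond joins atoms that are apart in the reactant. The reactant `C[C:10]1=[C:1](C(F)(F)F)[C:4](=[O:5])[C:3](=[O:9])[O:2]1` has a five-membered ring of four carbons and one oxygen. Within it, the ring oxygen O2 links C10 to C3; C3 carries the carbonyl oxygen O9 and is bonded to C4, which carries the carbonyl oxygen O5; C4 is bonded to C1, and a carbon-carbon double bond joins C1 to C10. C1 bears a trifluoromethyl group and C10 a methyl group. Breaking O2-C3 and C3-C4 leaves C3 bonded to O9 alone, as carbon monoxide `[C-:3]#[O+:9]`, where C3-O9 is drawn as a triple bond with a negative formal charge on C3 and a positive one on O9. The ring opens to the chain `C[C:10](=[O:2])[C:1](=[C:4]=[O:5])C(F)(F)F`. O2-C10 rises to a double bond, and C10, with its methyl group, is a ketone carbon. C1-C10 drops to a single bond. C4-C1 rises to a double bond, and C4 is the ketene carbon, double-bonded to both C1 and O5. One set of geometries, optimised at B3LYP-D3(BJ)/def2-SVP, serves both levels; the energies are electronic, in the gas phase; each reaction energy is taken between the separate, relaxed molecules of the two sides. From B3LYP-D3(BJ)/def2-SVP to ωB97M-V/def2-TZVP this step's reaction energy goes from 21.5 kcal/mol to 13.9 kcal/mol, a shift of -7.6 kcal/mol. Within the class, over 350 counted steps, the shift has a median of -8.0 kcal/mol, eight of ten from -8.7 kcal/mol to -6.3 kcal/mol; this step, one of those counted, lies inside that span. For a further step in this class, the estimate of the reaction energy at ωB97M-V/def2-TZVP is the value at B3LYP-D3(BJ)/def2-SVP less 8.0 kcal/mol, give or take 1.7 kcal/mol, that span's farthest reach from its median; it is the shift's spread that the margin measures: how near either level comes to the true value is another matter. For this step the rule yields 21.5 kcal/mol less 8.0 kcal/mol, that is 13.5 kcal/mol, against 13.9 kcal/mol at ωB97M-V/def2-TZVP; 0.4 kcal/mol apart, inside the margin.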